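`[H]/[N:4]=[C:6](\N)N/[C:2](N)=[CH:8]/N`

The bonds to be made and broken run between C2, C6, C8 and N4 in `[H]/[N:4]=[C:6](\N)N/[C:2](N)=[CH:8]/N>>N[C@:6]12N[C@@:2]1(N)[C@H:8](N)[NH:4]2`.

A class here gathers steps in which the same bonds change; in this step a carbon-carbon bond forms, a carbon-nitrogen bond forms, a carbon-carbon double bond becomes a single bond and a carbon-nitrogen double bond becomes a single bond; its fellow members are steps that start from one molecule, from a public data set, recomputed here. The sorting looks at the changing bonds and at which of them share an atom, at nothing beyond in the molecule; the members hold up to 9 non-hydrogen atoms.

What is the starting molecule? It is an open chain of five heavy atoms with an amino group at each of its three carbons. C6 carries one amino group and a double bond to N4, and N4 bears one hydrogen. A bridging nitrogen, itself bearing one hydrogen, links C6 to C2. C2 carries an amino group and a double bond to C8, and C8 bears one hydrogen and an amino group.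

Which bonds change? C6-C2 forms between the two carbons on either side of the bridging nitrogen. C8-N4 forms between the two ends of the chain. C2-C8 drops to a single bond, and C6-N4 drops to a single bond. No bond is lost in this step.

What is new in the product? It is a bicyclic molecule whose two rings share the C6-C2 bond: a three-membered ring of C6, C2 and the bridging nitrogen, and a four-membered ring of C6, C2, C8 and N4. C6 and C2 each now hold four single bonds, one of them to an amino group. C8 is a saturated carbon with its hydrogen and amino group, and N4 is an amine nitrogen with its hydrogen.

Measured from the minimum at the reactant end of the path, the two barriers share one level, B3LYP-D3(BJ)/def2-SVP in the gas phase, which also gave geometries and harmonic frequencies; in this class one molecule passes through the saddle point. Vibrations keep half a quantum each even at absolute zero: the zero-point energy; its change on the way to the saddle point goes into the barrier. In electronic energy the barrier is 66.2 kcal/mol, with zero-point energy 64.4 kcal/mol: this step's correction comes to -1.8 kcal/mol. Counted over 77 of the class's steps, the correction has a median of -1.9 kcal/mol; the middle four fifths reach from -2.8 kcal/mol to -0.5 kcal/mol; the step told here lies inside that range. With only the electronic barrier of a further step in hand: take off 1.9 kcal/mol, keep 1.4 kcal/mol as margin; at least four of five counted steps lay inside. On this step the rule predicts 64.3 kcal/mol, the calculation finds 64.4 kcal/mol, 0.1 kcal/mol away, inside the margin.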